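Start with me at the reactant end of the path, with the two molecules as they are drawn, and read the whole step across: `CC(C)(C)[N+:6](=[CH2:8])[O-:3].C[Se][CH:1]=[CH2:4]>>C[Se][C@H:1]1[O:3][N:6](C(C)(C)C)[CH2:8][CH2:4]1`. The step drawn here, read from left to right, is a 1,3-dipolar cycloaddition of a nitrone to an alkene.

Take the nitrone atom by atom. N6 carries the tert-butyl group and a positive formal charge. It is double-bonded to C8, a methylene carbon, and singly bonded to O3, which carries a negative formal charge. Now turn to the alkene. C1 carries the methylseleno group and one hydrogen, and a double bond joins it to C4, the methylene carbon at the other end.

Compare the two sides of the arrow and you can name what has to happen. C8-C4 forms, and O3-C1 forms. C8-N6 drops to a single bond, and C4-C1 drops to a single bond. Those changes close a ring of five atoms, O3, N6, C8, C4 and C1. In that ring you find C8 bonded to N6 and C4, C4 bonded to C8 and C1, and O3 standing between N6 and C1. The methylseleno group stays on C1 and the tert-butyl group stays on N6. The transition state on this path is endo, with the methylseleno group as the reference group.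

You need two conventions to walk along the path. Unless something else is named, an energy here is an electronic energy at B3LYP-D3(BJ)/def2-SVP in the gas phase and a barrier is counted from the complex of the two partners. Also, by bond order is meant the Wiberg bond order in the IAO basis.

Keep your eye on the pairs C8 with C4 and O3 with C1: the point at 4% of the stretch of the path in which the bonds change has an electronic energy at B3LYP-D3(BJ)/def2-SVP in the gas phase of 5.5 kcal/mol above the complex of the two partners, with 2.70 Å for C8-C4 (bond order 0.07), 2.62 Å for O3-C1 (0.06).

Where does the transition state lie? 48% of the stretch of the path in which the bonds change lies before the transition state.

How high is it? The calculation gives a 14.7 kcal/mol barrier above the complex of the two partners, in electronic energy at B3LYP-D3(BJ)/def2-SVP in the gas phase. Beside it stands an 18.7 kcal/mol barrier above the complex of the two partners, in electronic energy at ωB97M-V/def2-TZVP//B3LYP-D3(BJ)/def2-SVP in the gas phase.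

Is this transition state early or late? At the transition state the two forming bonds stand, on average, at 39% of their change in bond order; under 40% counts as early and over 60% as late, so it is early; the per cent of the stretch measures something else, the place on the way. The path has a single stage.

Now read C8-C4 and O3-C1 once again: the point at 97% of the stretch of the path in which the bonds change has an electronic energy at B3LYP-D3(BJ)/def2-SVP in the gas phase of 14.1 kcal/mol below the complex of the two partners, with 1.57 Å for C8-C4 (bond order 0.96), 1.59 Å for O3-C1 (0.86). Note that the point at 97% of that stretch is not the path's end: its energy stands 7.5 kcal/mol above the minimum at the product end of the path. The step comes out with a -21.6 kcal/mol reaction energy between the minima at the two ends of the path, in electronic energy at B3LYP-D3(BJ)/def2-SVP in the gas phase.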